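`CC(=O)O/[CH:5]=[CH:1]/[CH:2]=[CH2:3].N#C[CH:8]=[CH2:9]`

The question is what exchanging the acetoxy group on C5 of a diene for a methoxy group does to its endo cycloaddition with the cyano alkene `[CH2:9]=[CH:8]C#N`. The acetoxy member starts from the diene `[CH2:3]=[CH:2]/[CH:1]=[CH:5]/OC(C)=O` and the methoxy member from the diene `[CH2:3]=[CH:2]/[CH:1]=[CH:5]/OC`. In each diene an oxygen sits on C5, and the chain runs from C5 through C1 and C2 to the methylene end C3. The alkene carries the cyano group on C8, and C9 is its methylene end. The two new bonds are C3-C9 and C5-C8, so they close a six-membered ring in which C5 and C8 are neighbours. C2-C1 rises to a double bond, while C3-C2, C1-C5 and C9-C8 each drop to a single bond. The group that is changed therefore stands on an atom that gains a bond.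

From these structures the forecaster reasoned that the cyano group would pull density out of the alkene and that the diene would donate into it. It reasoned that a better donor on C5 should give a lower barrier. The methoxy oxygen should feed its lone pair freely into the diene. In the acetoxy member the carbonyl next to the oxygen should draw that lone pair toward itself. The forecaster concluded that the methoxy member would have the lower barrier, and it guessed the width of the gap.

The level is ωB97M-V/def2-TZVP//B3LYP-D3(BJ)/def2-SVP in the gas phase and the energies are given in electronic energy, unless something else is named; a barrier is counted from the separated molecules. On the direction of the effect, the blind forecast that the methoxy member would have the lower barrier does not hold: the barrier in electronic energy above the separated molecules at ωB97M-V/def2-TZVP//B3LYP-D3(BJ)/def2-SVP in the gas phase for the methoxy member, 17.1 kcal/mol, is higher than that for the acetoxy member, 16.0 kcal/mol. The blind forecast of 2.0 kcal/mol for the gap by which the methoxy member would lie below the other, both barriers taken in electronic energy above the separated molecules at ωB97M-V/def2-TZVP//B3LYP-D3(BJ)/def2-SVP in the gas phase, came out 3.1 kcal/mol too large. In the calculation, the barrier in electronic energy above the separated molecules at ωB97M-V/def2-TZVP//B3LYP-D3(BJ)/def2-SVP in the gas phase of the acetoxy member lies 1.1 kcal/mol below that of the methoxy member.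

Each member passes through an endo transition state with six reacting atoms in its ring. By bond order is meant the Wiberg bond order in the IAO basis, by charge the IAO charge, at B3LYP-D3(BJ)/def2-SVP. The transition state is early in both members. The changed group stands on C5. The next bond to ask about is C5-C8, and beside it C3-C9. At the transition state of the acetoxy member, C5-C8 is less advanced than C3-C9, and C3-C9 is further along than C5-C8 at the transition state of the methoxy member. The two members are about the same in the share of its change in bond order that C3-C9 has made, the share of its change in bond order that C5-C8 has made, the charge on C3 and the charge on C9, all at the transition state.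

The two ends of C5-C8 come next. The charge on C5 at the transition state of the methoxy member, 0.12 e, is more positive than that at the transition state of the acetoxy member, 0.09 e. At the other end of that bond, the charge on C8 at the transition state of the methoxy member, -0.25 e, is more negative than that at the transition state of the acetoxy member, -0.22 e.

The step ends at `CC(=O)O[C@@H]1C=CCC[C@@H]1C#N` and `CO[C@H]1C=CCC[C@H]1C#N`. For the whole step, the reaction energy in electronic energy between the separate, relaxed molecules of the two sides at ωB97M-V/def2-TZVP//B3LYP-D3(BJ)/def2-SVP in the gas phase for the methoxy member, -42.5 kcal/mol, is higher than that for the acetoxy member, -48.0 kcal/mol.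

One further pair of barriers remains for the reader to set beside the first: the calculation also gives an 8.8 kcal/mol barrier in electronic energy above the separated molecules at B3LYP-D3(BJ)/def2-SVP in the gas phase for the acetoxy member. Beside it stands a 9.8 kcal/mol barrier in electronic energy above the separated molecules at B3LYP-D3(BJ)/def2-SVP in the gas phase for the methoxy member.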